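`CC(=O)[CH2:4][C@H:1](C(F)(F)F)[O:3][C:5](C)=[O:7]>>CC(=O)/[CH:4]=[CH:1]/C(F)(F)F.C[C:5](=[O:3])[OH:7]`

`CC(=O)[CH2:4][C@H:1](c1ccccc1)[O:3][C:5](C)=[O:7]>>CC(=O)/[CH:4]=[CH:1]/c1ccccc1.C[C:5](=[O:3])[OH:7]`

Taken from left to right as drawn, each of the two reactions is an ester pyrolysis (syn elimination of an acid from a carboxylic or carbonic ester).

The trifluoromethyl member and the phenyl member share the same reacting atoms. On the left-hand side each is a single molecule, an acetate ester of a secondary alcohol, in which C1 carries the ester oxygen O3 and is bonded to the methylene carbon C4, and C4 carries H4 and an acetyl group. The ester's carbonyl carbon C5 is joined to O3 by a single bond and to O7 by a double bond. On the right-hand side of each stand two molecules: acetic acid and an unsaturated ketone with a trans double bond between C4 and C1. The new bond on the right-hand side is H4-O7. Gone are H4-C4 and C1-O3. C4-C1 rises to a double bond, O3-C5 rises to a double bond, and C5-O7 drops to a single bond, with O7 as the hydroxyl oxygen of the acid and O3 as its carbonyl oxygen. The changed group is the one on C1: one carbon bearing three fluorine atoms in the trifluoromethyl member, a ring of six carbon atoms in the phenyl member. On the left-hand side this group is attached directly to C1, an atom whose bonds change, with C4 and O3 next to that atom and H4, C5 and O7 further off. On the right-hand side it is bonded to C1 as one end of the new double bond of the ketone, with the acetyl group on the other end, C4.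

For both members the reaction energy is taken between the separate, relaxed molecules of the two sides, right-hand side less left-hand side; reactants and products keep the structures optimised at B3LYP-D3(BJ)/def2-SVP, at whichever level their energy is computed; lower means more negative or less positive, and a lower member is named only where the two differ by more than 1.0 kcal/mol; the reaction energies compared are electronic ones, for the gas phase.

For the reaction energy at B3LYP-D3(BJ)/def2-SVP the calculation returns 20.3 kcal/mol for the trifluoromethyl member and 13.7 kcal/mol for the phenyl member; the difference comes to 6.6 kcal/mol, and the lower value belongs to the phenyl member.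

At B3LYP-D3(BJ)/def2-TZVP the trifluoromethyl member shows a reaction energy of 14.0 kcal/mol, the phenyl member one of 7.9 kcal/mol; the difference comes to 6.1 kcal/mol, and the lower value belongs to the phenyl member.

On paper, the phenyl member's reaction forwards and the trifluoromethyl member's backwards add up to an exchange, whose energy is the phenyl member's reaction energy less the trifluoromethyl member's.

As the level changes, the trifluoromethyl member's reaction energy shifts by -6.3 kcal/mol, the phenyl member's by -5.8 kcal/mol: the difference goes from -6.6 kcal/mol to -6.1 kcal/mol, a change of 0.5 kcal/mol.

In this class, where 204 pairs of 220 reactions are counted, one reaction energy shifts by 5.1 kcal/mol and a pair's difference by 0.5 kcal/mol (median sizes); in eight pairs out of ten the difference changes by 0.9 kcal/mol at most; 128 pairs can be ranked at B3LYP-D3(BJ)/def2-SVP, and at B3LYP-D3(BJ)/def2-TZVP the ranking is unchanged in 114, reversed in none and lost, as too close, in 14; this pair was itself counted for the class.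

Given a further pair from this class, take the difference at B3LYP-D3(BJ)/def2-TZVP to be its value at B3LYP-D3(BJ)/def2-SVP: within 0.9 kcal/mol of that value eight times out of ten; in 114 of the 128 ranked pairs the lower member stays the same; for a single reaction energy the median shift is 5.1 kcal/mol: at least twice a difference's 0.5 kcal/mol; the counts compare one setting with the other and give no verdict on either level.

For this pair the rule is off by 0.5 kcal/mol, a miss within the 0.9 kcal/mol that covers eight pairs in ten; the phenyl member stays the lower member, at B3LYP-D3(BJ)/def2-SVP and at B3LYP-D3(BJ)/def2-TZVP.

How often such an estimate holds was counted on some computed cases of the class; for further cases it may hold less often.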